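`N#C[C:6]1=[C:5](c2ccc(Cl)cc2)[O:7][C:9](=[O:8])[C:4]1=[O:10]>>N#C[C:6]([C:5](c1ccc(Cl)cc1)=[O:7])=[C:4]=[O:10].[C-:9]#[O+:8]`

`CCC[C:5]1=[C:6](C#N)[C:4](=[O:10])[C:9](=[O:8])[O:7]1>>CCC[C:5]([C:6](C#N)=[C:4]=[O:10])=[O:7].[C-:9]#[O+:8]`

Taken from left to right as drawn, each of the two reactions is a loss of carbon monoxide from a furan-2,3-dione to an alpha-oxoketene.

Same in both the 4-chlorophenyl member and the propyl member: the ring on the left-hand side, the cyano group on it, and every bond change. Each left-hand side is one molecule built on a five-membered ring. Going round it: C6, C5, O7, C9, C4, and back to C6. C4 carries O10 as a carbonyl oxygen, C9 carries O8 the same way, and the cyano group stands on C6. Each right-hand side is two molecules: an open-chain alpha-oxoketene and carbon monoxide.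

Bonds gone on the right: O7-C9 and C9-C4, both ring bonds. C9 and O8 are the carbon monoxide, drawn with a triple bond between them, a formal negative charge on C9 and a formal positive charge on O8. O7-C5 rises to a double bond, which makes C5 a ketone carbon. C6-C5 drops to a single bond. C4-C6 rises to a double bond, and that gives the ketene unit C6, C4, O10.

The one group that is changed is the group on C5: 4-chlorophenyl in the 4-chlorophenyl member, propyl in the propyl member. On both sides it sits directly on C5, an atom whose bonds to O7 and C6 change. On the left-hand side, O7 stands between C5 and C9.

The four reaction energies are electronic energies, computed for the gas phase; structures are not part of the comparison: reactants and products are those optimised at B3LYP-D3(BJ)/def2-SVP for both levels; lower means more negative or less positive, and a lower member is named only where the two differ by more than 1.0 kcal/mol; a reaction energy is, for both members, the difference between the separate, relaxed molecules of the two sides, left-hand side subtracted from right-hand side.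

For the reaction energy at B3LYP-D3(BJ)/def2-SVP the calculation returns 27.0 kcal/mol for the 4-chlorophenyl member and 23.2 kcal/mol for the propyl member, so that the propyl member lies 3.8 kcal/mol lower.

The 4-chlorophenyl member has a reaction energy of 20.0 kcal/mol at B3LYP-D3(BJ)/def2-TZVP, the propyl member one of 16.7 kcal/mol: a difference of 3.3 kcal/mol, and the propyl member lies lower.

Subtracting the 4-chlorophenyl member's reaction energy from the propyl member's gives the energy of a formal exchange: the propyl member's reaction forwards, the 4-chlorophenyl member's backwards.

Between B3LYP-D3(BJ)/def2-SVP and B3LYP-D3(BJ)/def2-TZVP the shifts in reaction energy are -7.0 kcal/mol for the 4-chlorophenyl member, -6.5 kcal/mol for the propyl member: the difference goes from -3.8 kcal/mol to -3.3 kcal/mol, a change of 0.5 kcal/mol.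

The count for this class covers 391 pairs built from 284 reactions: this change of level shifts a reaction energy by 6.5 kcal/mol and the difference within a pair by 0.3 kcal/mol, median sizes; in eight pairs out of ten the difference changes by at most 0.7 kcal/mol; a lower member can be named at B3LYP-D3(BJ)/def2-SVP in 231 pairs: at B3LYP-D3(BJ)/def2-TZVP the same member is lower in 220, the other in none, and the call is too close in 11; the pairs counted for the class include this pair.

For one more pair from the class, no correction is applied: the difference at B3LYP-D3(BJ)/def2-SVP is taken over at B3LYP-D3(BJ)/def2-TZVP, and eight times out of ten that misses by 0.7 kcal/mol or less; of the 231 ranked pairs the ranking survives in 220; single reaction energies are shifted at least twice as much, 6.5 kcal/mol against 0.3 kcal/mol in the median; the 0.7 kcal/mol reflects how the differences scatter, not how accurate either level is.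

Carried over unchanged, this pair's difference would be off by 0.5 kcal/mol, within the 0.7 kcal/mol allowed; and the propyl member keeps the lower reaction energy from B3LYP-D3(BJ)/def2-SVP to B3LYP-D3(BJ)/def2-TZVP.

How often such an estimate holds was counted on some computed cases of the class; for further cases it may hold less often.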